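In `C[CH:6]=[C:3]=O.FC[CH:2]=[O:7]>>C[C@H:6]1[C:3](=O)[O:7][C@H:2]1CF` the bonds at stake are C6-C2 and C3-O7, which form, and C6-C3 and C2-O7, each of which drops to a single bond. The step drawn here, read from left to right, is a [2+2] cycloaddition of a ketene with a carbonyl compound to a beta-lactone. The left-hand molecule is methylketene, with C6 and C3 as its reacting carbons. C6 carries a methyl group and a hydrogen and is double-bonded to C3. C3 carries no hydrogen: its two double bonds run to C6 and to an unlabelled oxygen. That oxygen stands outside the list of bonds that change, and it is still a carbonyl oxygen in the product. The right-hand molecule is fluoroacetaldehyde. Its carbonyl carbon, C2, carries a hydrogen and a fluoromethyl group and is double-bonded to O7. The fluorine stands on the carbon next to C2, and none of its bonds changes. Each molecule brings one double bond into the change: C6-C3 from the ketene, C2-O7 from the aldehyde. The new bonds cross between the molecules: the ketene's C6 joins the aldehyde's carbon C2, and the ketene's carbonyl carbon C3 joins the aldehyde's oxygen O7. Nothing leaves: every atom of the two molecules ends up in the product, and each hydrogen stays on its carbon. The product has a new four-membered ring of three carbons and one oxygen, closed through C6, C3, O7 and C2, with the carbonyl group at C3. C6 now bears the methyl group and a hydrogen, C2 the fluoromethyl group and a hydrogen, and both are drawn as stereocentres. Barriers from the separated molecules, in electronic energy, in the gas phase, on geometries optimised at B3LYP-D3(BJ)/def2-SVP. At B3LYP-D3(BJ)/def2-SVP this step's barrier is 18.7 kcal/mol, at B3LYP-D3(BJ)/def2-TZVP 21.6 kcal/mol: a move by +2.9 kcal/mol. For that change the class's median is +3.0 kcal/mol over 357 steps computed alike; eight of ten lie between +2.2 kcal/mol and +4.1 kcal/mol; this step lies inside that span. In eight of ten or more of these steps the class's median, added to the barrier at B3LYP-D3(BJ)/def2-SVP, gave the barrier at B3LYP-D3(BJ)/def2-TZVP to within 1.1 kcal/mol: on a next step of the class computed alike allow for that much. Held against this step: the sum, 21.7 kcal/mol, lies 0.1 kcal/mol from the barrier at B3LYP-D3(BJ)/def2-TZVP, 21.6 kcal/mol: inside the allowance.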